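The reactant `COc1ccc([C:7]2=[CH:3][CH2:5][S:1](=O)(=O)[CH2:4]2)cc1` is a five-membered cyclic sulfone. Its sulfur S1 carries two oxygen atoms and is bonded to two methylene carbons, C4 and C5. On the carbon side the ring holds one double bond, between C7 and C3. C7 bears the methoxyphenyl group and is joined to C4, while C3 bears a hydrogen and is joined to C5. The two methylene carbons are therefore not equivalent. In the products, `COc1ccc([C:7]([CH:3]=[CH2:5])=[CH2:4])cc1` and `O=[S:1]=O`, the ring is gone. C5-S1 breaks and C4-S1 breaks. C5-C3 rises to a double bond, C7-C4 rises to a double bond, and C3-C7 drops to a single bond, so that an open diene with the aryl group on C7 stands beside free sulfur dioxide.

From the structures alone, a forecaster expected the sulfur to leave with its two oxygens as a closed-shell molecule. The forecaster reasoned that nothing would call for an intermediate, so that the path should run in one stage through one transition state. The forecaster thought that the cost of stretching both bonds to sulfur should set the barrier, and it reasoned that the conjugation of the new diene would be only partly developed at the top. The aryl group was expected to take something off this cost. On the sequence, the forecaster argued that C4 should profit from its place next to the aryl-bearing C7, and it expected C4-S1 to change before C5-S1. The forecaster judged that the transition state should be central, since both bonds would have to be stretched before the diene could pay back.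

The conventions come next: the level is B3LYP-D3(BJ)/def2-SVP in the gas phase and the energies are given in electronic energy, unless something else is named; a barrier is counted from the minimum at the reactant end of the path. In addition, bond orders are Wiberg bond orders in the IAO basis.

What there is to look at on the way up is the pair of bonds from sulfur to the methylene carbons, side by side. In the calculation, at 26% of the stretch of the path in which the bonds change the electronic energy at B3LYP-D3(BJ)/def2-SVP in the gas phase is 15.2 kcal/mol above the minimum at the reactant end of the path, with C5-S1 at 2.17 Å (bond order 0.52), C4-S1 at 1.92 Å (0.67). The top of the path follows, where the climb comes out as a barrier of 20.1 kcal/mol in electronic energy above the minimum at the reactant end of the path at B3LYP-D3(BJ)/def2-SVP in the gas phase. A single-point energy on the same geometries yields a barrier of 34.2 kcal/mol in electronic energy above the minimum at the reactant end of the path at ωB97M-V/def2-TZVP//B3LYP-D3(BJ)/def2-SVP in the gas phase. As to the height, the blind forecast of 32.0 kcal/mol for the barrier in electronic energy above the minimum at the reactant end of the path at B3LYP-D3(BJ)/def2-SVP in the gas phase lies 11.9 kcal/mol over the calculated value.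

The location of this top within the bond changes is the next question. The blind forecast that the transition state would be central holds: judged by how far the bond changes have come, the transition state is central.

Beyond the top the same two distances remain the thing to watch, now with the sulfur dioxide unit leaving the carbon chain. On the product side, at 75% of the stretch of the path in which the bonds change the electronic energy at B3LYP-D3(BJ)/def2-SVP in the gas phase is 15.5 kcal/mol above the minimum at the reactant end of the path, with C5-S1 at 2.74 Å (bond order 0.10), C4-S1 at 2.38 Å (0.24).

Two matters remain, the sequence of the two breaking bonds and the form of the profile. Regarding the sequence, the blind forecast that C4-S1 would change before C5-S1 along the path does not hold: along the path C4-S1 lags behind C5-S1. The forecast that the path would run in one stage holds: the path has a single stage.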